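`C[N:8]=[N+:9]=[N-:6].CC[C:1](C(=O)OC)=[CH2:5]`

The ring in which the bonds change has five atoms: N8, N9 and N6 of the azide and C5 and C1 of the alkene. The azide is methyl azide, `C[N:8]=[N+:9]=[N-:6]`, an unbranched chain of three nitrogen atoms. N8 carries the methyl group, N9 stands in the middle with the formal positive charge, and N6, the unsubstituted end, has the formal negative charge. As drawn, double bonds join N8 to N9 and N9 to N6. The alkene, `CC[C:1](C(=O)OC)=[CH2:5]`, has its double bond between C1 and C5. C5 is a methylene end, with two hydrogen atoms and no other substituent. C1 is the substituted carbon: it bears an ethyl group and a methyl ester group, the latter attached through its carbonyl carbon. The reaction is `C[N:8]=[N+:9]=[N-:6].CC[C:1](C(=O)OC)=[CH2:5]>>CC[C@@:1]1(C(=O)OC)[N:6]=[N:9][N:8](C)[CH2:5]1`. N8-C5 forms, joining the methyl-bearing nitrogen to the methylene end, and N6-C1 forms, joining the unsubstituted nitrogen to the substituted carbon. In the same step, N8-N9 drops to a single bond and C5-C1 drops to a single bond. The product, `CC[C@@:1]1(C(=O)OC)[N:6]=[N:9][N:8](C)[CH2:5]1`, is a triazoline, a neutral ring of five atoms with no formal charges. Going round the ring, the sequence is C1, N6, N9, N8, C5 and back to C1, and a double bond joins N6 to N9. The methyl group remains on N8, which now has three single bonds: to the methyl group, to N9 and to C5. C5 is a ring methylene between N8 and C1. C1 is now a quaternary carbon, bonded to N6, C5, the ethyl group and the methyl ester group; these two groups stand outside the ring, and the product is drawn with one configuration at this carbon. As drawn, this reaction is a 1,3-dipolar cycloaddition of an azide to an alkene; a card of that class is counted over 46 such reactions that we have computed ourselves, each with a path that joins its two ends; all of them are computed here along the path that bonds the substituted carbon of the alkene to the terminal nitrogen of the azide, and pair an azide with a 1,1-disubstituted alkene. At ωB97M-V/def2-TZVP//B3LYP-D3(BJ)/def2-SVP in the gas phase, all energies are electronic; a barrier counts from the separated molecules. Eight of ten barriers of the card lie between 15.7 kcal/mol and 22.0 kcal/mol; the median is 19.2 kcal/mol. With each member left out in turn, the median of the others misses its barrier by 2.5 kcal/mol on the mean and comes within two kcal/mol for 33% of them. For this reaction the estimate, the median of the other members, is 19.2 kcal/mol. Calculated, the barrier is 15.7 kcal/mol. That lies at the lower edge of the span of the card's middle eight tenths. The estimate is 3.5 kcal/mol too high; this miss is larger than the card's mean error, 2.5 kcal/mol. At the saddle point, N8-C5: between 2.02 Å and 2.18 Å in eight of ten of the card's reactions, 2.14 Å by the card's estimate, 2.04 Å in the calculation; N6-C1: between 2.14 Å and 2.28 Å in eight of ten of the card's reactions, 2.18 Å by the card's estimate, 2.28 Å in the calculation. The saddle point is early, judged by how far the bond changes have come.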